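A: Start with the bonds. In `CC(C)C[C:9]1=[CH:4][CH2:3][C:6](=[O:1])[CH2:8]1` the carbonyl carbon C6 is tied into the five-membered ring through C3-C6 and C8-C6. Both of these bonds break, and C6 departs with O1 as `[C-:6]#[O+:1]`.
B: And what remains of the ring?
A: An open chain, `CC(C)C[C:9]([CH:4]=[CH2:3])=[CH2:8]`. C3-C4 rises to a double bond and C9-C8 rises to a double bond, while C4-C9 drops to a single bond and, in the departing carbon monoxide, C6-O1 rises to a triple bond. The isobutyl group stays on C9 throughout.
B: Where do the structures come from?
A: The saddle point and the minima on both sides were optimised at B3LYP-D3(BJ)/def2-SVP. Every other level is a single point on those structures.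
B: Then two things are open. How does the barrier differ when you go from this level to each of the others? And how high is it at each of them?
A: One convention before any energy: unless something else is named, an energy here is an electronic energy at B3LYP-D3(BJ)/def2-SVP in the gas phase, and a barrier is counted from the reactant at its lowest located minimum.
B: Give me the shifts, beginning with the level that shares its name with the geometry's own.
A: Set against B3LYP-D3(BJ)/def2-SVP, B3LYP/6-31G(d)//B3LYP-D3(BJ)/def2-SVP lowers the barrier, counted from the reactant at its lowest located minimum, by 1.1 kcal/mol, both in electronic energy in the gas phase.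
B: Next the Minnesota level.
A: Set against B3LYP-D3(BJ)/def2-SVP, M06-2X/def2-TZVP//B3LYP-D3(BJ)/def2-SVP moves the barrier, counted from the reactant at its lowest located minimum, by 0.0 kcal/mol, which counts as about the same, both in electronic energy in the gas phase.
B: And the third name?
A: Set against B3LYP-D3(BJ)/def2-SVP, PBE0-D3(BJ)/def2-SVP//B3LYP-D3(BJ)/def2-SVP raises the barrier, counted from the reactant at its lowest located minimum, by 7.3 kcal/mol, both in electronic energy in the gas phase.
B: That leaves one name with two basis sets.
A: Set against B3LYP-D3(BJ)/def2-SVP, ωB97X-D/6-311+G(d,p)//B3LYP-D3(BJ)/def2-SVP raises the barrier, counted from the reactant at its lowest located minimum, by 5.2 kcal/mol, both in electronic energy in the gas phase. For its partner, set against B3LYP-D3(BJ)/def2-SVP, ωB97X-D/def2-SVP//B3LYP-D3(BJ)/def2-SVP raises the barrier, counted from the reactant at its lowest located minimum, by 8.6 kcal/mol, both in electronic energy in the gas phase.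
B: Now the barriers themselves, in the same order.
A: For the loss of C6 and O1 from the ring, keeping the structures of the saddle point and of the minima on both sides as B3LYP-D3(BJ)/def2-SVP gave them, the barrier in electronic energy above the reactant at its lowest located minimum in the gas phase is 54.4 kcal/mol at B3LYP-D3(BJ)/def2-SVP, 53.3 kcal/mol at B3LYP/6-31G(d), 54.4 kcal/mol at M06-2X/def2-TZVP, 61.7 kcal/mol at PBE0-D3(BJ)/def2-SVP, 59.5 kcal/mol at ωB97X-D/6-311+G(d,p) and 62.9 kcal/mol at ωB97X-D/def2-SVP.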